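A: For the step `CCO[C@H:6]1[C:8](=O)[CH:4]=[C:3]1Cl>>CCO/[CH:6]=[C:3](\Cl)[CH:4]=[C:8]=O`, which bonds change, how high is the barrier, and how much does that number depend on the level of theory?

B: Start with the bonds. C8-C6 breaks, and it is the one bond lost outright. C8-C4 rises to a double bond, C3-C6 also rises to a double bond, and C4-C3 drops to a single bond. No new bond forms between atoms that were apart. In the reactant, C6, C8, C4 and C3 make a four-membered ring; C8 carries the carbonyl oxygen, C6 the ethoxy group and C3 the chlorine. The product is an open chain, with C8 at its end, double-bonded to both C4 and its oxygen.

The step drawn here, read from left to right, is an electrocyclic ring opening of a cyclobutenone to a vinylketene.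

The saddle point and the minima on both sides were optimised at B3LYP-D3(BJ)/def2-SVP, and every other level is a single point on those geometries. Two questions are open. How high is the saddle point above the reactant, and how far does that number differ from level to level?

Barriers are counted from the reactant at its lowest located minimum; unless something else is named they are given in electronic energy, in the gas phase, at B3LYP-D3(BJ)/def2-SVP. The geometry's own level has a 19.6 kcal/mol barrier in electronic energy above the reactant at its lowest located minimum at B3LYP-D3(BJ)/def2-SVP in the gas phase. The first single point gives a 19.6 kcal/mol barrier in electronic energy above the reactant at its lowest located minimum at B3LYP-D3(BJ)/6-31G(d)//B3LYP-D3(BJ)/def2-SVP in the gas phase. Next comes a 22.0 kcal/mol barrier in electronic energy above the reactant at its lowest located minimum at PBE0-D3(BJ)/def2-SVP//B3LYP-D3(BJ)/def2-SVP in the gas phase. The third single point brings a 23.5 kcal/mol barrier in electronic energy above the reactant at its lowest located minimum at ωB97X-D/6-311+G(d,p)//B3LYP-D3(BJ)/def2-SVP in the gas phase. The fourth has a 23.1 kcal/mol barrier in electronic energy above the reactant at its lowest located minimum at ωB97X-D/def2-TZVP//B3LYP-D3(BJ)/def2-SVP in the gas phase.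

Now the two ends of the step, the ring against the open chain. The geometry's own level has a -4.0 kcal/mol reaction energy in electronic energy between the separate, relaxed molecules of the two sides at B3LYP-D3(BJ)/def2-SVP in the gas phase. The first single point gives a -1.9 kcal/mol reaction energy in electronic energy between the separate, relaxed molecules of the two sides at B3LYP-D3(BJ)/6-31G(d)//B3LYP-D3(BJ)/def2-SVP in the gas phase. Next comes a 0.2 kcal/mol reaction energy in electronic energy between the separate, relaxed molecules of the two sides at PBE0-D3(BJ)/def2-SVP//B3LYP-D3(BJ)/def2-SVP in the gas phase. The third single point brings a 0.0 kcal/mol reaction energy in electronic energy between the separate, relaxed molecules of the two sides at ωB97X-D/6-311+G(d,p)//B3LYP-D3(BJ)/def2-SVP in the gas phase. The fourth has a -1.2 kcal/mol reaction energy in electronic energy between the separate, relaxed molecules of the two sides at ωB97X-D/def2-TZVP//B3LYP-D3(BJ)/def2-SVP in the gas phase.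

Return now to the barrier and set each single point against the geometry's own level, in the same order. For the first, in electronic energy in the gas phase, the change from B3LYP-D3(BJ)/def2-SVP to B3LYP-D3(BJ)/6-31G(d)//B3LYP-D3(BJ)/def2-SVP moves the barrier, counted from the reactant at its lowest located minimum, by 0.0 kcal/mol, which counts as about the same. For the second, in electronic energy in the gas phase, the change from B3LYP-D3(BJ)/def2-SVP to PBE0-D3(BJ)/def2-SVP//B3LYP-D3(BJ)/def2-SVP raises the barrier, counted from the reactant at its lowest located minimum, by 2.4 kcal/mol. For the third, in electronic energy in the gas phase, the change from B3LYP-D3(BJ)/def2-SVP to ωB97X-D/6-311+G(d,p)//B3LYP-D3(BJ)/def2-SVP raises the barrier, counted from the reactant at its lowest located minimum, by 3.9 kcal/mol. And for the fourth, in electronic energy in the gas phase, the change from B3LYP-D3(BJ)/def2-SVP to ωB97X-D/def2-TZVP//B3LYP-D3(BJ)/def2-SVP raises the barrier, counted from the reactant at its lowest located minimum, by 3.4 kcal/mol.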